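`CO[c:3]1[cH:1][cH:2]o[cH:6]1.FC(F)(F)[CH:4]=[O:7]`

Notes to self on the bonds in play. C6-C4 forms and C2-O7 forms; nothing is marked as breaking outright. Along with that, as drawn, C3-C1 rises to a double bond, while C6-C3 drops to a single bond, C1-C2 drops to a single bond and C4-O7 drops to a single bond.

The whole step, with labels, is `CO[c:3]1[cH:1][cH:2]o[cH:6]1.FC(F)(F)[CH:4]=[O:7]>>CO[C:3]1=[CH:1][C@H:2]2O[C@@H:6]1[C@H:4](C(F)(F)F)[O:7]2`. The ring partner is `CO[c:3]1[cH:1][cH:2]o[cH:6]1`, a five-membered ring with one ring oxygen, and the methoxy group stands on C3. C2 and C6 are the two ring carbons next to that ring oxygen. The other molecule is `FC(F)(F)[CH:4]=[O:7]`, where C4 bears the trifluoromethyl group and is doubly bonded to O7. The aldehyde carbon goes to C6, the ring carbon next to C3, and the aldehyde oxygen goes to C2. In the product `CO[C:3]1=[CH:1][C@@H:2]2[O:7][C@@H:4](C(F)(F)F)[C@H:6]1O2` the old ring oxygen bridges C2 and C6, and O7 and C4 form a second bridge between the same two carbons.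

At the saddle point the reacting atoms C6, C3, C1, C2, O7 and C4 form a ring of six atoms, and the approach is exo. Geometries of the saddle point and of the minima come from B3LYP-D3(BJ)/def2-SVP; any other level is a single point on those structures.

Questions to keep open. How high is the barrier at the geometry's own level? What do the other two levels give for it, and which way does each shift go?

Convention, once: barriers are counted from the separated molecules; unless something else is named they are given in electronic energy, in the gas phase, at B3LYP-D3(BJ)/def2-SVP.

For the barrier itself, keeping the structures of the saddle point and of the minima on both sides as B3LYP-D3(BJ)/def2-SVP gave them, the barrier in electronic energy above the separated molecules in the gas phase is 7.8 kcal/mol at B3LYP-D3(BJ)/def2-SVP, 14.0 kcal/mol at B3LYP/def2-SVP and 9.1 kcal/mol at M06-2X/6-311+G(d,p).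

Same name minus the correction term comes next: going from B3LYP-D3(BJ)/def2-SVP to B3LYP/def2-SVP//B3LYP-D3(BJ)/def2-SVP, in electronic energy in the gas phase, raises the barrier, counted from the separated molecules, by 6.1 kcal/mol. The energy change across the step there is a reaction energy of -2.3 kcal/mol in electronic energy between the separate, relaxed molecules of the two sides at B3LYP/def2-SVP//B3LYP-D3(BJ)/def2-SVP in the gas phase. For reference, the geometry's own level has a reaction energy of -8.1 kcal/mol in electronic energy between the separate, relaxed molecules of the two sides at B3LYP-D3(BJ)/def2-SVP in the gas phase.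

Then the remaining level: going from B3LYP-D3(BJ)/def2-SVP to M06-2X/6-311+G(d,p)//B3LYP-D3(BJ)/def2-SVP, in electronic energy in the gas phase, raises the barrier, counted from the separated molecules, by 1.3 kcal/mol. The single points on the two sides yield a reaction energy of -12.7 kcal/mol in electronic energy between the separate, relaxed molecules of the two sides at M06-2X/6-311+G(d,p)//B3LYP-D3(BJ)/def2-SVP in the gas phase.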